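I start from the ring in which the bonds change, and I read it off the step as drawn: `C/[N:6]=[N+:4](\C)[N-:8]C(=O)C(F)(F)F.c1csc([C:9]#[CH:1])c1>>C[N:6]1[N:4](C)[N:8](C(=O)C(F)(F)F)[C:9](c2cccs2)=[CH:1]1`. Five reacting atoms make that ring at the transition state: N6, N4 and N8 from one molecule, C9 and C1 from the other. The step drawn here, read from left to right, is a 1,3-dipolar cycloaddition of an azimine to an alkyne. I check the ends of the chain. N6 and N4 each carry a methyl group. N4 has the formal plus charge, and N8 has the formal minus charge. N8 also carries the carbonyl group that bears the trifluoromethyl group. In the other partner, C9 carries the thiophene ring and C1 carries a hydrogen.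

Two bonds form: N6-C1 and N8-C9. N6-N4 drops to a single bond. C1-C9 is drawn triple on the left and double on the right. The formal charges are gone in the product.

Now the questions. How high is the saddle point on the way to this ring? Counted from where? How far does that number move with the method, and with a surrounding medium?

I need an energy now: energies are given in electronic energy at ωB97M-V/def2-TZVP//B3LYP-D3(BJ)/def2-SVP in the gas phase, unless something else is named, and a barrier is counted from the separated molecules. The calculation gives a 13.1 kcal/mol barrier in electronic energy above the separated molecules at ωB97M-V/def2-TZVP//B3LYP-D3(BJ)/def2-SVP in the gas phase.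

That is one zero. The two partners also form a complex, and I take that complex as the other zero. The same saddle point carries an 18.8 kcal/mol barrier in electronic energy above the complex of the two partners at ωB97M-V/def2-TZVP//B3LYP-D3(BJ)/def2-SVP in the gas phase. How far apart do the two zeros lie? Counted from the complex of the two partners the barrier in electronic energy at B3LYP-D3(BJ)/def2-SVP in the gas phase is 8.8 kcal/mol higher than counted from the separated molecules. One caution: in a basis of this size each partner borrows the other's basis functions once the two are close, which lowers the complex and the transition state by a few kcal/mol against the separated molecules (basis-set superposition).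

Now I hold the structures fixed and change the method alone. With the saddle point and the minima on both sides kept as optimised at B3LYP-D3(BJ)/def2-SVP, the barrier in electronic energy above the separated molecules in the gas phase comes to 5.0 kcal/mol at B3LYP-D3(BJ)/def2-SVP, 11.9 kcal/mol at M06-2X/6-311+G(d,p), 12.5 kcal/mol at ωB97X-D/6-311+G(d,p), 15.0 kcal/mol at ωB97X-D/def2-TZVP and 13.1 kcal/mol at ωB97M-V/def2-TZVP. I take each shift against the method of the geometry, one at a time. For the first, going from B3LYP-D3(BJ)/def2-SVP to M06-2X/6-311+G(d,p)//B3LYP-D3(BJ)/def2-SVP, in electronic energy in the gas phase, raises the barrier, counted from the separated molecules, by 6.9 kcal/mol. For the next, going from B3LYP-D3(BJ)/def2-SVP to ωB97X-D/6-311+G(d,p)//B3LYP-D3(BJ)/def2-SVP, in electronic energy in the gas phase, raises the barrier, counted from the separated molecules, by 7.5 kcal/mol. For the third, going from B3LYP-D3(BJ)/def2-SVP to ωB97X-D/def2-TZVP//B3LYP-D3(BJ)/def2-SVP, in electronic energy in the gas phase, raises the barrier, counted from the separated molecules, by 10.0 kcal/mol.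

Last, I surround the molecules with a continuum. I begin with one solvent and its two models. Going from the gas phase to the SMD (solvation model based on density) continuum model of toluene at B3LYP-D3(BJ)/def2-SVP, in electronic energy, raises the barrier, counted from the separated molecules, by 1.2 kcal/mol, and going from the gas phase to a conductor-like polarizable continuum model of toluene at B3LYP-D3(BJ)/def2-SVP, in electronic energy, raises the barrier, counted from the separated molecules, by 2.9 kcal/mol. Then I take the other solvent, again with two models. Going from the gas phase to the SMD (solvation model based on density) continuum model of acetonitrile at B3LYP-D3(BJ)/def2-SVP, in electronic energy, raises the barrier, counted from the separated molecules, by 3.9 kcal/mol, and going from the gas phase to a conductor-like polarizable continuum model of acetonitrile at B3LYP-D3(BJ)/def2-SVP, in electronic energy, raises the barrier, counted from the separated molecules, by 5.1 kcal/mol.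

Where does the step lead? It ends in the five-membered ring of `CN1C=C(c2cccs2)N(C(=O)C(F)(F)F)N1C`. The step has a reaction energy of -49.2 kcal/mol in electronic energy between the minima at the two ends of the path at ωB97M-V/def2-TZVP//B3LYP-D3(BJ)/def2-SVP in the gas phase. The path also has a reaction energy of -49.8 kcal/mol in electronic energy between the minima at the two ends of the path at B3LYP-D3(BJ)/def2-SVP in the gas phase.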